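`C/[N:2]=[N+:1](\C)[N-:9]C(=O)C(F)(F)F.Cl[C:5]#[CH:8]>>C[N:2]1[N:1](C)[N:9](C(=O)C(F)(F)F)[CH:8]=[C:5]1Cl`

`C/[N:2]=[N+:1](\C)[N-:9]c1cc(F)cc(F)c1.Cl[C:5]#[CH:8]>>C[N:2]1[N:1](C)[N:9](c2cc(F)cc(F)c2)[CH:8]=[C:5]1Cl`

Read from left to right, both reactions drawn here are of one class: each is a 1,3-dipolar cycloaddition of an azimine to an alkyne.

The alkyne and the nitrogen chain that meets it are common to the trifluoroacetyl member and the 3,5-difluorophenyl member. The alkyne is chloroacetylene, with chlorine on C5 and hydrogen on C8, and C5-C8 is drawn as a triple bond. The other partner in each case is a chain of three nitrogen atoms, N2, N1 and N9. N2 and N1 each carry a methyl group and are joined by a double bond; N1 bears a formal positive charge and N9 a formal negative charge. N2 and N9 are the ends of this chain, and they are the atoms that bond to the alkyne: N2-C5 forms and N9-C8 forms, two new bonds in each member, and no bond is drawn as breaking. In the same step N2-N1 drops to a single bond and C5-C8 becomes a double bond. The one change lies on N9. In the trifluoroacetyl member N9 carries a trifluoroacetyl group, attached through its carbonyl carbon; in the 3,5-difluorophenyl member it carries a 3,5-difluorophenyl ring, attached through a ring carbon. Either group sits directly on an atom that gains a bond. Each product is a five-membered ring of N2, N1, N9, C8 and C5, with chlorine on C5, hydrogen on C8, methyl groups on N2 and N1, and the varied group on N9.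

Either member's barrier starts from the separated molecules; all barriers here are electronic energies in the gas phase; one set of geometries, from B3LYP-D3(BJ)/def2-SVP, serves both levels; a gap is called only where it is larger than 1.0 kcal/mol. At B3LYP-D3(BJ)/def2-SVP the calculation gives 6.3 kcal/mol for the trifluoroacetyl member and 11.5 kcal/mol for the 3,5-difluorophenyl member: the trifluoroacetyl member has the lower barrier, by 5.2 kcal/mol. The trifluoroacetyl member's barrier stands at 11.9 kcal/mol and the 3,5-difluorophenyl member's at 15.4 kcal/mol at B3LYP-D3(BJ)/def2-TZVP; between the two lies a gap of 3.5 kcal/mol, the trifluoroacetyl member being the lower. Set against B3LYP-D3(BJ)/def2-SVP, B3LYP-D3(BJ)/def2-TZVP moves the trifluoroacetyl member's barrier by +5.6 kcal/mol and the 3,5-difluorophenyl member's by +3.9 kcal/mol; the 3,5-difluorophenyl member's barrier less the trifluoroacetyl member's makes a gap of +5.2 kcal/mol before the change and of +3.5 kcal/mol after, a move of 1.7 kcal/mol. Among 532 counted pairs that 359 reactions of the class form, 5.1 kcal/mol is the median size of a barrier's move and 0.6 kcal/mol that of a gap's; eight of ten gaps move by 1.4 kcal/mol or less; where the gap is called at B3LYP-D3(BJ)/def2-SVP, in 355 pairs, the order holds at B3LYP-D3(BJ)/def2-TZVP in 311, turns in none and is too close to call in 44; this pair is among those counted. As for a further pair of this class, the gap at B3LYP-D3(BJ)/def2-SVP carries over to B3LYP-D3(BJ)/def2-TZVP as it is, within 1.4 kcal/mol in eight cases of ten; a single barrier is another matter: its median move, 5.1 kcal/mol, is at least twice the gap's, 0.6 kcal/mol; these numbers leave aside how near either level comes to the truth. For this pair the gap's move is 1.7 kcal/mol: beyond the 1.4 kcal/mol that covers eight cases of ten; the trifluoroacetyl member has the lower barrier at B3LYP-D3(BJ)/def2-SVP and at B3LYP-D3(BJ)/def2-TZVP alike: the order holds.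

How often such an estimate holds was counted on some computed cases of the class; for further cases it may hold less often.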